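The ring of reacting atoms at the saddle point has six members, and I read them off the drawn step: `F/[CH:2]=[CH:3]/[CH:5]=[CH2:7].FC[CH:9]=[O:8]>>FC[C@H:9]1[CH2:7][CH:5]=[CH:3][C@@H:2](F)[O:8]1`. I go round it: C2, C3, C5, C7, C9, O8. Two bonds form, C7-C9 and C2-O8. C9-O8 drops to a single bond. C7-C5 drops to a single bond, and so does C3-C2. C5-C3 rises to a double bond. The step drawn here, read from left to right, is a hetero-Diels-Alder reaction of a diene with a heterodienophile. The transition state is endo. I take its structure and the minima on both sides from the optimisation at B3LYP-D3(BJ)/def2-SVP. Every other level is a single point on those structures.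

How high is the barrier at the level of the optimisation? How far does it differ at the other levels? What becomes of the reaction energy? Energies are given in electronic energy at B3LYP-D3(BJ)/def2-SVP in the gas phase and a barrier is counted from the separated molecules, unless something else is named. For this step the calculation gives a 13.2 kcal/mol barrier at B3LYP-D3(BJ)/def2-SVP in the gas phase, in electronic energy, above the separated molecules. For the two ends of the step I note a reaction energy of -38.1 kcal/mol at B3LYP-D3(BJ)/def2-SVP in the gas phase, in electronic energy, between the separate, relaxed molecules of the two sides.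

Now the other levels, one at a time. I keep the basis set and leave out the dispersion term. That single point carries a 20.2 kcal/mol barrier at B3LYP/def2-SVP//B3LYP-D3(BJ)/def2-SVP in the gas phase, in electronic energy, above the separated molecules. Beside it I write a reaction energy of -31.8 kcal/mol at B3LYP/def2-SVP//B3LYP-D3(BJ)/def2-SVP in the gas phase, in electronic energy, between the separate, relaxed molecules of the two sides. At B3LYP-D3(BJ)/def2-SVP, in electronic energy, the D3(BJ) dispersion term lowers the barrier, counted from the separated molecules, by 7.0 kcal/mol.

Next I keep the dispersion term and change the basis set alone. This level has a 12.5 kcal/mol barrier at B3LYP-D3(BJ)/6-31G(d)//B3LYP-D3(BJ)/def2-SVP in the gas phase, in electronic energy, above the separated molecules. The two ends now stand at a reaction energy of -38.3 kcal/mol at B3LYP-D3(BJ)/6-31G(d)//B3LYP-D3(BJ)/def2-SVP in the gas phase, in electronic energy, between the separate, relaxed molecules of the two sides. With B3LYP-D3(BJ)/def2-SVP as the reference, B3LYP-D3(BJ)/6-31G(d)//B3LYP-D3(BJ)/def2-SVP moves the barrier, counted from the separated molecules, by no more than 0.7 kcal/mol, in electronic energy in the gas phase: the two values count as about the same.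

I turn to a different functional on the original basis set, with the dispersion term: PBE0-D3(BJ)/def2-SVP. Here I find an 11.1 kcal/mol barrier at PBE0-D3(BJ)/def2-SVP//B3LYP-D3(BJ)/def2-SVP in the gas phase, in electronic energy, above the separated molecules. The step as a whole comes out with a reaction energy of -46.1 kcal/mol at PBE0-D3(BJ)/def2-SVP//B3LYP-D3(BJ)/def2-SVP in the gas phase, in electronic energy, between the separate, relaxed molecules of the two sides. With B3LYP-D3(BJ)/def2-SVP as the reference, PBE0-D3(BJ)/def2-SVP//B3LYP-D3(BJ)/def2-SVP gives a barrier, counted from the separated molecules, that is 2.1 kcal/mol lower, in electronic energy in the gas phase.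

Then M06-2X/def2-TZVP, where functional and basis set both change. The calculation has an 18.3 kcal/mol barrier at M06-2X/def2-TZVP//B3LYP-D3(BJ)/def2-SVP in the gas phase, in electronic energy, above the separated molecules. I add a reaction energy of -38.7 kcal/mol at M06-2X/def2-TZVP//B3LYP-D3(BJ)/def2-SVP in the gas phase, in electronic energy, between the separate, relaxed molecules of the two sides. With B3LYP-D3(BJ)/def2-SVP as the reference, M06-2X/def2-TZVP//B3LYP-D3(BJ)/def2-SVP gives a barrier, counted from the separated molecules, that is 5.1 kcal/mol higher, in electronic energy in the gas phase.

One level remains, ωB97X-D/6-311+G(d,p). It yields a 19.3 kcal/mol barrier at ωB97X-D/6-311+G(d,p)//B3LYP-D3(BJ)/def2-SVP in the gas phase, in electronic energy, above the separated molecules. For the ends of the step I record a reaction energy of -37.1 kcal/mol at ωB97X-D/6-311+G(d,p)//B3LYP-D3(BJ)/def2-SVP in the gas phase, in electronic energy, between the separate, relaxed molecules of the two sides. With B3LYP-D3(BJ)/def2-SVP as the reference, ωB97X-D/6-311+G(d,p)//B3LYP-D3(BJ)/def2-SVP gives a barrier, counted from the separated molecules, that is 6.1 kcal/mol higher, in electronic energy in the gas phase.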